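Question: what barrier and what transition state belong to the step `O=[C:6]1[O:5][C@@H:10]2[CH:3]=[CH:11][C@@:1]1(C(F)(F)F)[C:8](C(F)(F)F)=[CH:9]2>>O=[C:6]=[O:5].FC(F)(F)[c:1]1[cH:11][cH:3][cH:10][cH:9][c:8]1C(F)(F)F`?

The forecaster could see the structures, the bonds that change, the level and the medium, and it could see no number of the calculation.

As drawn, from left to right, this step is a retro-Diels-Alder loss of carbon dioxide from the bicyclic adduct of a 2-pyrone and an alkyne.

C1 is a quaternary carbon. It carries a trifluoromethyl group and is joined to C6, C8 and C11. C8 carries the second trifluoromethyl group. C6 is the carbonyl carbon of the lactone bridge, and O5 links it to C10. C1-C6 and C10-O5 break. The bridge leaves as carbon dioxide, and a six-membered carbon ring remains as the ring of the product. In that product the two trifluoromethyl groups stand on neighbouring ring carbons.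

The forecaster reasoned that the product side would lie very low in energy. The forecaster concluded that the saddle should come early, with both breaking bonds only partly stretched. The forecaster reasoned that the pull of the trifluoromethyl group on C1 would weaken C1-C6. C10-O5 was expected to behave as an ordinary bond from an ester oxygen to a bridgehead carbon. Both bonds were expected to stay short of cleavage at the saddle. The forecaster argued that the developing ring of the product would stabilise the saddle. The trifluoromethyl groups should lower the barrier further by weakening C1-C6 and destabilising the reactant.

Now the geometry. The path runs in one stage. The optimised structures have C1-C6 at 1.57 Å at the reactant end of the path and C1-C6 at 1.83 Å at the transition state.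

The forecast of 2.25 Å for C1-C6 was 0.42 Å too long.

The carbon-oxygen bond of the bridge starts from C10-O5 at 1.46 Å at the reactant end of the path and stands in the saddle with C10-O5 at 1.88 Å at the transition state.

The forecast of 2.05 Å for C10-O5 was 0.17 Å too long.

The saddle point has a single imaginary frequency of 623i cm-1. Both breaking bonds enter that motion, and of the stretching of the two breaking bonds in the imaginary mode, C1-C6 makes up 49%.

How far have the bonds come? Here the bond orders are of Wiberg's kind, in the IAO basis and the charges are IAO charges, at B3LYP-D3(BJ)/def2-SVP. On the bridge, the reactant end has O5 with a charge of -0.32 e at the reactant end of the path and C6 with a charge of 0.52 e. At the transition state the same two atoms have O5 with a charge of -0.37 e at the transition state and C6 with a charge of 0.53 e. The breaking bonds stand at the transition state with C1-C6 with a bond order of 0.58 and C10-O5 with a bond order of 0.47. Inside the leaving bridge the calculation has O5-C6 with a bond order of 1.42. The ring bonds drawn double in the reactant appear as C11-C3 with a bond order of 1.71 and C8-C9 with a bond order of 1.69. From C1 into the ring run C1-C11 with a bond order of 1.10 and C1-C8 with a bond order of 1.08. From C10 into the ring run C3-C10 with a bond order of 1.16 and C10-C9 with a bond order of 1.15. Bond by bond, C1-C6 stands at 34% of its change in bond order, and C10-O5 stands at 48% of its change in bond order. On average the two breaking bonds stand at 41% of their change in bond order.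

The blind forecast that the transition state would be early does not hold: the transition state is central.

Energies remain. Energies are given in electronic energy at ωB97M-V/def2-TZVP//B3LYP-D3(BJ)/def2-SVP in the gas phase, unless something else is named, and a barrier is counted from the reactant at its lowest located minimum. Between the two sides of the reaction stands a -47.0 kcal/mol reaction energy in electronic energy between the separate, relaxed molecules of the two sides at ωB97M-V/def2-TZVP//B3LYP-D3(BJ)/def2-SVP in the gas phase. And how high is the climb to the saddle? The barrier in electronic energy above the reactant at its lowest located minimum in the gas phase, always with the saddle point and the minima on both sides as optimised at B3LYP-D3(BJ)/def2-SVP, comes to 15.0 kcal/mol at B3LYP-D3(BJ)/def2-SVP, 13.5 kcal/mol at B3LYP-D3(BJ)/def2-TZVP, 20.8 kcal/mol at M06-2X/6-31G(d), 17.7 kcal/mol at PBE0-D3(BJ)/def2-TZVP and 20.0 kcal/mol at ωB97M-V/def2-TZVP.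

The blind forecast of 24.0 kcal/mol for the barrier in electronic energy above the reactant at its lowest located minimum at ωB97M-V/def2-TZVP//B3LYP-D3(BJ)/def2-SVP in the gas phase was 4.0 kcal/mol too high.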